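I start with the drawing: `CO[C:6]([O:4][CH2:3][C:1](c1cccc(Cl)c1)=[CH2:5])=[S:7]>>CO[C:6](=[O:4])[S:7][CH2:5][C:1](c1cccc(Cl)c1)=[CH2:3]`. C3 is a methylene carbon carrying O4, and C1 beside it carries a chlorinated phenyl ring and the methylene end C5. O4 sits on C6. C6 also carries a methoxy group and S7, drawn as a double bond to sulfur. On the right side S7 is attached to C5, and C3 has become the methylene end. So S7-C5 forms and O4-C3 breaks. In the same step C6-O4 rises to a double bond, S7-C6 drops to a single bond, C3-C1 rises to a double bond and C1-C5 drops to a single bond. At the transition state the reacting atoms form a ring of six atoms, a chair.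

The step drawn here, read from left to right, is a concerted [3,3] rearrangement of an O-allylic thiono compound to the S-allylic thiolo compound.

I have one saddle point and I want its barrier. How high is it? Which energy do I mean, and from which zero? How far does the number move when I change the kind of energy, the level, the medium? I take these one at a time. Unless something else is named, an energy here is an electronic energy at ωB97M-V/def2-TZVP on geometries from B3LYP-D3(BJ)/def2-SVP in the gas phase, and a barrier is counted from the reactant at its lowest located minimum.

I begin with the plain electronic energy. The step faces a 30.6 kcal/mol barrier in electronic energy above the reactant at its lowest located minimum at ωB97M-V/def2-TZVP//B3LYP-D3(BJ)/def2-SVP in the gas phase.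

Now the vibrations come in. Zero-point energy is the vibrational energy that a molecule holds even in its lowest vibrational state. With that term I have a 28.8 kcal/mol barrier in electronic energy with zero-point energy above the reactant at its lowest located minimum at ωB97M-V/def2-TZVP//B3LYP-D3(BJ)/def2-SVP in the gas phase. Enthalpy is my next stop. Here I write down a 28.6 kcal/mol barrier in enthalpy above the reactant at its lowest located minimum at ωB97M-V/def2-TZVP//B3LYP-D3(BJ)/def2-SVP in the gas phase. Free energy comes next, with every mode harmonic. The calculation arrives at a 29.7 kcal/mol barrier in free energy (harmonic, 1 atm) above the reactant at its lowest located minimum at ωB97M-V/def2-TZVP//B3LYP-D3(BJ)/def2-SVP in the gas phase. What does the standard state do? I note a 29.7 kcal/mol barrier in free energy (harmonic, 1 M) above the reactant at its lowest located minimum at ωB97M-V/def2-TZVP//B3LYP-D3(BJ)/def2-SVP in the gas phase. Then the low modes get their own treatment. That brings me to a 29.5 kcal/mol barrier in free energy (low modes after Grimme, 1 atm) above the reactant at its lowest located minimum at ωB97M-V/def2-TZVP//B3LYP-D3(BJ)/def2-SVP in the gas phase. Once more I switch the standard state, and I land on a 29.5 kcal/mol barrier in free energy (low modes after Grimme, 1 M) above the reactant at its lowest located minimum at ωB97M-V/def2-TZVP//B3LYP-D3(BJ)/def2-SVP in the gas phase.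

I go back to electronic energy, keep the geometries and swap the method. The barrier in electronic energy above the reactant at its lowest located minimum in the gas phase, always with the saddle point and the minima on both sides as optimised at B3LYP-D3(BJ)/def2-SVP, comes to 25.4 kcal/mol at B3LYP-D3(BJ)/def2-SVP, 24.0 kcal/mol at B3LYP-D3(BJ)/def2-TZVP, 31.8 kcal/mol at M06-2X/def2-TZVP, 31.1 kcal/mol at ωB97X-D/def2-TZVP and 30.6 kcal/mol at ωB97M-V/def2-TZVP. I set the others against the level of the geometries, one by one. Set against B3LYP-D3(BJ)/def2-SVP, B3LYP-D3(BJ)/def2-TZVP//B3LYP-D3(BJ)/def2-SVP lowers the barrier, counted from the reactant at its lowest located minimum, by 1.4 kcal/mol, both in electronic energy in the gas phase. Next, set against B3LYP-D3(BJ)/def2-SVP, M06-2X/def2-TZVP//B3LYP-D3(BJ)/def2-SVP raises the barrier, counted from the reactant at its lowest located minimum, by 6.4 kcal/mol, both in electronic energy in the gas phase. Then, set against B3LYP-D3(BJ)/def2-SVP, ωB97X-D/def2-TZVP//B3LYP-D3(BJ)/def2-SVP raises the barrier, counted from the reactant at its lowest located minimum, by 5.7 kcal/mol, both in electronic energy in the gas phase.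

The medium is my last question. What happens once a continuum surrounds the molecule? I have four treatments to walk through. Going from the gas phase to a conductor-like polarizable continuum model of acetonitrile at B3LYP-D3(BJ)/def2-SVP, in electronic energy, lowers the barrier, counted from the reactant at its lowest located minimum, by 2.1 kcal/mol. Next, going from the gas phase to the SMD (solvation model based on density) continuum model of acetonitrile at B3LYP-D3(BJ)/def2-SVP, in electronic energy, lowers the barrier, counted from the reactant at its lowest located minimum, by 2.1 kcal/mol. Then, going from the gas phase to a conductor-like polarizable continuum model of toluene at B3LYP-D3(BJ)/def2-SVP, in electronic energy, lowers the barrier, counted from the reactant at its lowest located minimum, by 1.1 kcal/mol. Finally, going from the gas phase to the SMD (solvation model based on density) continuum model of toluene at B3LYP-D3(BJ)/def2-SVP, in electronic energy, moves the barrier, counted from the reactant at its lowest located minimum, by 0.9 kcal/mol, which counts as about the same.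

Where does the step lead? It ends in `C=C(CSC(=O)OC)c1cccc(Cl)c1`. The step has a reaction energy in electronic energy between the minima at the two ends of the path at B3LYP-D3(BJ)/def2-SVP in the gas phase that comes to -12.9 kcal/mol. It also has a reaction energy in electronic energy between the minima at the two ends of the path at ωB97M-V/def2-TZVP//B3LYP-D3(BJ)/def2-SVP in the gas phase that comes to -14.9 kcal/mol.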